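The forecaster could see the two drawn structures, the list of bonds that change, and the name of the method. It could see no energy, no distance and no geometry of the saddle point.

The reactant is `[H]/N=[CH:6]\[N:4](C)[C:5](O)=[C:7]=C` and the product is `[H]/N=[CH:6]\[C:7](=C)/[C:5](O)=[N:4]\C`. In the reactant, C6 carries one hydrogen, is doubly bonded to an outer nitrogen and is singly bonded to N4. N4 also bears a methyl group and is bonded to C5. C5 carries the hydroxyl group and is doubly bonded to C7, the middle carbon of an allene. In the product, C6 sits on C7, and N4 keeps only its methyl group and C5. Between the two pictures C6-N4 breaks and C7-C6 forms. C5-C7 drops to a single bond, and C5-N4 rises to a double bond. The reacting atoms C6, N4, C5 and C7 make a ring of four at the transition state.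

The forecaster mistakenly pictured a cyclic shift over six atoms, in which one single bond would be traded for another while the double bonds moved round, though the drawn shift runs over only four atoms and moves just one double bond. It reasoned that the middle allene carbon should be eager to become trigonal. It thought that the hydroxyl group on the neighbouring carbon would support the new carbon-nitrogen double bond. The forecaster judged that giving up the delocalised amidine unit should cost something, but it thought that the new conjugation would outweigh this cost. The forecaster concluded that the barrier should be that of a thermal shift which goes without great trouble. The forecaster reasoned that cleavage of the polar carbon-nitrogen bond would run ahead of carbon-carbon bond making. It expected both changing bonds to be stretched at the saddle point, and it expected the new one to be the longer of the two. The forecaster pictured a geometry between the two sides, which it thought would be central.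

Now the geometry from the calculation. The saddle point shows C6-N4 at 1.57 Å and C7-C6 at 1.91 Å at the transition state. For the electronic side of the picture, charges are IAO charges and bond orders are Wiberg bond orders in the IAO basis, at B3LYP-D3(BJ)/def2-SVP on the data set's geometries. The calculation gives C6-N4 with a bond order of 0.76 at the transition state and C7-C6 with a bond order of 0.52. The two bonds inside the four-atom ring that only change their order come out as C5-C7 with a bond order of 1.24 and C5-N4 with a bond order of 1.41. On how far each of the two exchanged bonds has changed: C6-N4 has made 32% of its change in bond order, and C7-C6 has made 50% of its change in bond order. Set side by side, at the transition state, C7-C6 is further along than C6-N4. The forecaster's guess that carbon-nitrogen cleavage would run ahead does not hold. As an average, the two forming and breaking bonds have made 41% of their change in bond order on average at the transition state. The charges the calculation gives are 0.11 e on C6, -0.16 e on C7 and -0.16 e on N4.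

Next the energies, with one convention: what follows is electronic energy at B3LYP-D3/TZVP in the gas phase wherever nothing else is named, with each barrier counted from the reactant as the data set optimised it on its own. The RGD1 data set gives the energies, at B3LYP-D3/TZVP; ours, on the set's geometries, are the bond orders and charges, at B3LYP-D3(BJ)/def2-SVP; the set assigned the saddle point to this reaction with a trained classifier, and it reports no path followed from it at a DFT level. The data set lists this step in the opposite direction: the side told here as the reactant is the one that it lists as the product, and the barrier told here is counted from the data set's own energies of the saddle point and of that side. For the climb the calculation gives a barrier in electronic energy at B3LYP-D3/TZVP in the gas phase (above the reactant as the data set optimised it on its own) that comes to 40.4 kcal/mol. Across the whole step the calculation gives a -23.9 kcal/mol reaction energy in electronic energy at B3LYP-D3/TZVP in the gas phase (between the molecules of the two sides, each as the data set optimised it on its own). For the way back it gives a 64.3 kcal/mol reverse barrier in electronic energy at B3LYP-D3/TZVP in the gas phase (above the product as the data set optimised it on its own).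

That leaves the four items, one at a time. On the barrier: the blind forecast of 27.0 kcal/mol for the barrier in electronic energy at B3LYP-D3/TZVP in the gas phase (above the reactant as the data set optimised it on its own) lies 13.4 kcal/mol under the calculated value. On the breaking bond: the blind forecast of 1.98 Å for C6-N4 at the transition state is 0.41 Å longer than the calculated value. On the forming bond: the forecast of 2.25 Å for C7-C6 is 0.34 Å longer than the calculated value. On the position of the saddle point: the blind forecast that the transition state would be central holds: the transition state is central.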